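`Cn1n[c:4]([CH3:5])[c:1](-[c:6]2[cH:8]nc(CNC(=O)c3cc(Cl)nc(Cl)c3)c[c:9]2[CH3:7])[cH:10]1`

The groups flanking the bond C6-C1 are the place to begin reading this molecule: `Cn1n[c:4]([CH3:5])[c:1](-[c:6]2[cH:8]nc(CNC(=O)c3cc(Cl)nc(Cl)c3)c[c:9]2[CH3:7])[cH:10]1`. Next to the axis, C9 bears a methyl group, C8 bears a hydrogen, C4 bears a methyl group and C10 bears a hydrogen. The bond joins a pyridine ring, through C6, to a pyrazole ring, through C1. In the pyridine ring, C8 stands beside the ring nitrogen, while C9 lies on the opposite flank of C6. In the pyrazole ring, the adjacent nitrogens sit apart from C1, with C4 bonded to the bare ring nitrogen and C10 bonded to the nitrogen that carries a further methyl group. A long tail hangs from the pyridine ring, at the carbon on the other side of its ring nitrogen from C8. It runs through a methylene group and an amide to a third ring, also a pyridine, whose nitrogen lies opposite the amide carbon and is flanked by carbons bearing chlorine atoms.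

What happens here is a biaryl-type turn through the plane. The drawing fixes the connections and leaves the shape open. How far do the ring planes stand apart at the ends of the turn, and which neighbours meet as the rings pass through a common plane? How near do the flanking hydrogens come? Does the angle at C6 open, and does the bond C6-C1 stretch? How high is the barrier, and do the ends lie level?

In the first minimum the angle between the two ring planes is about 50°, at the transition state 0°, in the second minimum about 50°. At the transition state C9 faces C10 and C8 faces C4. The torsion C9-C6-C1-C4 is 180° at the transition state. Each meeting pairs a methyl hydrogen with a ring hydrogen. H7···H10 closes to 2.11 Å at the transition state. Across C8 and C4, the nearest approach on that side is H8···H5 at 2.10 Å. In the first minimum the angle C9-C6-C1 is 123°, at the transition state 125°, in the second minimum 123°. C6-C1 goes from 1.47 Å in the first minimum to 1.48 Å at the transition state and to 1.47 Å in the second minimum.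

The energies complete the account. Gas phase and electronic energy hold throughout, and the start of the turn is the zero. OrbMol v2 is a neural network potential trained on ωB97M-V/def2-TZVPD energies and forces; only one starting conformer was followed. The path crosses a saddle point 3.6 kcal/mol above the start. 0.0 kcal/mol parts the two ends, which count as level. A second flat form, C9 beside C4, was left out.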